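The drawing of the step, `OC[CH2:4][NH:6][CH:9]=[O:2]>>[H]/[N:6]=[CH:9]/[O:2][CH2:4]CO`, places a formyl group on N6 and, on the same nitrogen, a two-carbon chain that ends in a free hydroxyl group and is attached through its methylene carbon C4. A carbon-oxygen bond forms, a carbon-nitrogen bond breaks, a carbon-nitrogen single bond becomes a double bond and a carbon-oxygen double bond becomes a single bond: this pattern the step shares with the other members of its class, steps that start from one molecule, all from two public data sets, all recomputed alike. Of a structure only the changing bonds, and which of them have an atom in common, decide on membership; 10 non-hydrogen atoms is the largest member's size. The reactant is a formamide. N6 bears one hydrogen besides its bonds to C4 and C9, and C9 bears one hydrogen besides N6 and the carbonyl oxygen O2. C4 bears two hydrogens, and its remaining neighbour is the carbon that carries the hydroxyl group. O2 has no bond to C4 in the reactant: the two atoms are linked through C9 and N6, which places them three bonds apart. In the step C4-N6 breaks and C4-O2 forms, which hands the chain from nitrogen to oxygen. N6-C9 rises to a double bond, and C9-O2 drops to a single bond. At the saddle point C4, N6, C9 and O2 are the four atoms of the ring that the reacting atoms form. The product is an imidate, with C9 now flanked by an imine nitrogen and an alkoxy oxygen, and N6 bearing its hydrogen and C9 alone. Geometries from B3LYP-D3(BJ)/def2-SVP; on them electronic energies in the gas phase, barriers from the minimum at the reactant end of the path. From B3LYP/def2-SVP to B3LYP-D3(BJ)/def2-SVP this step's barrier goes from 70.4 kcal/mol to 70.2 kcal/mol: by -0.2 kcal/mol. The class's own record, 122 steps computed alike: a median move of +0.3 kcal/mol, eight of ten from -0.5 kcal/mol to +1.0 kcal/mol: this step lies inside that span. A small median move, +0.3 kcal/mol: the allowance is what to mind; take the barrier at B3LYP/def2-SVP of a next step computed alike and add the median of its class; the barrier at B3LYP-D3(BJ)/def2-SVP should lie within 0.8 kcal/mol of that: it held in eight of ten or more of these steps. With nothing added this step's barriers at B3LYP/def2-SVP and at B3LYP-D3(BJ)/def2-SVP lie 0.2 kcal/mol apart; the sum with the median, 70.7 kcal/mol, is 0.5 kcal/mol off, within the allowance; for this one step adding the median widens the miss. The 122 steps counted include this step.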